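Bonds to make and break, from the drawing `CC(C)(C)[C:9](=[O:2])[N-:8][N+:5]#[C:6]c1cc(F)cc(F)c1>>CC(C)(C)[c:9]1[o:2][c:6](-c2cc(F)cc(F)c2)[n:5][n:8]1`: C6-O2 forms and closes the ring, and no bond breaks outright. The rest is reorganisation of the chain. C9-O2 drops to a single bond, N8-C9 rises to a double bond, and C6-N5 drops from a triple to a double bond.

As drawn, from left to right, this step is a ring closure of an N-acyl nitrile imine to a 1,3,4-oxadiazole.

Note for later: by bond order is meant the Wiberg bond order in the IAO basis, by charge the IAO charge, at B3LYP-D3(BJ)/def2-SVP.

Reading the reactant along the chain gives O2, C9, N8, N5, C6. O2 is the carbonyl oxygen on C9, N8 has the formal negative charge and N5 the formal positive charge. The two ends of this chain have to meet. C9 carries the tert-butyl group and C6 carries the difluorophenyl ring, so both substituents sit on reacting carbons. The product ring has five atoms.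

Open questions to work through: how close are O2 and C6 at the transition state, and how far has the new bond come? Where do the three chain bonds stand at that point? Does charge leave O2 on the way there? How high is the climb, and where does the step end?

Distance goes at the top of the list. The optimised transition state has C6-O2 measuring 2.33 Å at the transition state, against C6-O2 measuring 1.36 Å at the product end of the path. In bond order the same structure has C6-O2 with a bond order of 0.20 at the transition state, and C6-O2 has made 15% of its change in bond order. The transition state is early.

Now the chain. The calculation has N8-C9 with a bond order of 1.21 at the transition state, C6-N5 with a bond order of 2.21 and C9-O2 with a bond order of 1.63. The path runs in two stages through a single transition state, with no minimum between them.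

Next, the charge question, atom by atom. For O2 the calculation has -0.47 e on O2 at the reactant end of the path, then -0.47 e on O2 at the transition state. For C6 it has 0.09 e on C6 at the reactant end of the path, then 0.18 e on C6 at the transition state.

That leaves the energies, and the convention needs writing down: unless something else is named, an energy here is an electronic energy with zero-point energy at ωB97M-V/def2-TZVP on geometries from B3LYP-D3(BJ)/def2-SVP in the gas phase and a barrier is counted from the minimum at the reactant end of the path. The calculation gives a barrier of 4.3 kcal/mol above the minimum at the reactant end of the path, in electronic energy with zero-point energy at ωB97M-V/def2-TZVP//B3LYP-D3(BJ)/def2-SVP in the gas phase. The computed step ends with a reaction energy that comes to -42.2 kcal/mol between the minima at the two ends of the path, in electronic energy with zero-point energy at ωB97M-V/def2-TZVP//B3LYP-D3(BJ)/def2-SVP in the gas phase.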